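The question is how high the barrier of `C[N:7](C)C.CCC[C@@H:5](C)[F:8]>>CCC[C@H:5](C)[N+:7](C)(C)C.[F-:8]` stands and what its transition state looks like. The forecaster could see the structures, the two bonds that change, the level and the medium, and it could see no number of the calculation.

As drawn, from left to right, this step is a Menshutkin reaction (an amine with an alkyl halide).

Partner A is `C[N:7](C)C`, which bears N7, and partner B is `CCC[C@@H:5](C)[F:8]`, which bears C5 and F8. Read from the drawing, N7 carries three methyl groups, and C5 is a secondary carbon that bears a hydrogen, a methyl group, a propyl chain and F8. The bond N7-C5 forms and the bond C5-F8 breaks. F8 ends as a free fluoride anion, and N7 ends with a formal positive charge.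

The forecaster reasoned that a short, strong carbon-fluorine bond and a small, hard anion would make fluoride a very poor leaving group. The forecaster expected a secondary carbon flanked by a methyl group and a propyl chain to be harder to reach from the back side than a primary one, and it thought the three methyl groups on the amine would add to that difficulty. The forecaster concluded that the barrier should lie above that of a typical primary halide displacement, and it guessed a figure for it. The forecaster reasoned that an uphill step with a poor leaving group should have a transition state resembling the products. The forecaster argued that the carbon-fluorine bond would have to stretch before fluoride could depart, and that the nitrogen-carbon bond would by then be fairly well developed. The forecaster concluded that the transition state would be late, and it guessed a length for each of the two bonds.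

The first thing to settle is the length of the bond that must break. The calculation opens the path with C5-F8 at 1.44 Å at the reactant end of the path. The optimised saddle point has C5-F8 at 2.09 Å at the transition state. The forecast of 1.95 Å for C5-F8 is 0.14 Å shorter than the calculated value and counts as a hit.

The next thing to settle is the bond that must form. The same structure has N7-C5 at 2.25 Å. The forecast of 2.05 Å for N7-C5 is 0.20 Å shorter than the calculated value. The path closes with N7-C5 at 1.55 Å at the product end of the path.

How far have the two bonds come at the saddle point? The charges are IAO charges and the bond orders are of Wiberg's kind, in the IAO basis, at B3LYP-D3(BJ)/ma-def2-SVP (with p functions on hydrogen). The two changing bonds carry an N7-C5 bond order of 0.34 at the transition state and a C5-F8 bond order of 0.26. N7-C5 stands at 38% of its change in bond order, and C5-F8 stands at 69% of its change in bond order. Over both bonds, the two forming and breaking bonds have made 54% of their change in bond order on average. The blind forecast that the transition state would be late does not hold: this is a central transition state.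

The finer shape of the step comes next. At the transition state, N7-C5 is less advanced than C5-F8, with a synchronicity of 0.71 at the transition state. Along the path the bonds change in one stage, and along the path C5-F8 changes before N7-C5.

What does the charge do on the way? The atoms open with -0.24 e on N7 at the reactant end of the path and -0.40 e on F8. Then come -0.14 e on N7 at the transition state and -0.79 e on F8. Counted by molecule, partner A has given up 0.28 e of charge at the transition state.

Which way do the frontier orbitals point? Between the two partners, the gap from the HOMO of partner B to the LUMO of partner A at B3LYP-D3(BJ)/ma-def2-SVP (with p functions on hydrogen), 9.1 eV, is larger than the gap from the HOMO of partner A to the LUMO of partner B at B3LYP-D3(BJ)/ma-def2-SVP (with p functions on hydrogen), 6.4 eV.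

That leaves the energies. For these, what follows is free energy (harmonic, 1 atm) at ωB97M-V/def2-TZVP on geometries from B3LYP-D3(BJ)/ma-def2-SVP (with p functions on hydrogen) in a conductor-like polarizable continuum model of acetonitrile wherever nothing else is named, with each barrier counted from the complex of the two partners; the geometries were optimised in that medium too.

The cost of the saddle point can be divided between the two partners and their contact: the 0.4 kcal/mol of electronic energy to distort partner A, the 38.5 kcal/mol of electronic energy to distort partner B and the electronic interaction energy of -16.7 kcal/mol between them add up to the barrier of 22.2 kcal/mol in electronic energy above the separated molecules at B3LYP-D3(BJ)/ma-def2-SVP (with p functions on hydrogen) in a conductor-like polarizable continuum model of acetonitrile.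

The step as a whole comes to a reaction energy of 8.6 kcal/mol in free energy (harmonic, 1 atm) between the minima at the two ends of the path at ωB97M-V/def2-TZVP//B3LYP-D3(BJ)/ma-def2-SVP (with p functions on hydrogen) in a conductor-like polarizable continuum model of acetonitrile.

For the height asked about at the outset, the calculation gives a 36.0 kcal/mol barrier in free energy (harmonic, 1 atm) above the complex of the two partners at ωB97M-V/def2-TZVP//B3LYP-D3(BJ)/ma-def2-SVP (with p functions on hydrogen) in a conductor-like polarizable continuum model of acetonitrile. The blind forecast of 36.0 kcal/mol for the barrier in free energy (harmonic, 1 atm) above the complex of the two partners at ωB97M-V/def2-TZVP//B3LYP-D3(BJ)/ma-def2-SVP (with p functions on hydrogen) in a conductor-like polarizable continuum model of acetonitrile is exactly the calculated value and counts as a hit.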